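`C/[C:3](O[CH:1]=[O:8])=[CH:5]\N`

How high is the barrier on each of the two ways this one molecule can rearrange, and what sets the two saddle points apart?

Let us take it slowly and begin with the drawing. The reactant is `C/[C:3]([O:2][CH:1]=O)=[CH:5]\N`. C3 and C5 share a double bond. C3 carries a methyl group and O2, and O2 is bonded to C1, a formyl carbon. C5 carries an amino group. The oxygen doubly bonded to C1 has no label in this drawing, and channel 1 will call it O8.

Now the fork. Channel 2 is drawn as `C/[C:3]([O:2][CH:1]=O)=[CH:5]\N>>C[C:3](=[O:2])[CH:5](N)[CH:1]=O`. Here C1-C5 forms, C1-O2 breaks, C3-O2 rises to a double bond and C3-C5 drops to a single bond. In the product `C[C:3](=[O:2])[CH:5](N)[CH:1]=O`, C5 carries the amino group and C1 as a formyl group, and O2 is a carbonyl oxygen on C3.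

Channel 1 is drawn as `C/[C:3](O[CH:1]=[O:8])=[CH:5]\N>>C[C:3]12O[CH:1]1[O:8][CH:5]2N`. Here C3-C1 forms and C5-O8 forms, while C3-C5 and C1-O8 each drop to a single bond. No bond breaks outright. The product `CC12OC1OC2N` has a three-membered ring and a four-membered ring sharing an edge. At each saddle point the reacting atoms form a ring of four atoms.

What would one expect from the structures alone? The forecaster reasoned that the amino group would make C5 electron rich (mistakenly, since in an enamine it enriches the far carbon, here C3) and that C1 would be the electrophilic site. It expected channel 1 to be a symmetry disfavoured closure with a twisted transition state and poor overlap. The forecaster argued that the two small rings would put that product far above the reactant, and that the transition state would lie above it again. From its mistaken premise about C5, it reasoned that the amino group would give channel 1 no help since C5 must bond to oxygen there, though that pairing probably suits the enamine's polarity. For channel 2 the forecaster pictured C1 shifting from O2 to C5 with a good deal of zwitterionic character. On the same premise it expected the amino group to stabilise that transition state strongly, and it also expected a stable dicarbonyl product. The forecaster expected that channel 2 would have the clearly lower barrier, and it guessed a figure for the gap.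

Barriers are counted from the reactant as the data set optimised it on its own; unless something else is named they are given in electronic energy, in the gas phase, at B3LYP-D3/TZVP. The energies are the RGD1 data set's own, at B3LYP-D3/TZVP; the set assigned each saddle point to its reaction with a trained classifier and reports no path followed from any of them at a DFT level; bond orders and charges are ours, at B3LYP-D3(BJ)/def2-SVP on the data set's geometries. The blind forecast that channel 2 would have the lower barrier holds: the barrier in electronic energy at B3LYP-D3/TZVP in the gas phase (above the reactant as the data set optimised it on its own) on channel 1, 58.9 kcal/mol, is higher than that on channel 2, 47.9 kcal/mol. On the size of the difference, the blind forecast of 20.0 kcal/mol for the gap by which channel 2 would lie below the other, both barriers taken in electronic energy at B3LYP-D3/TZVP in the gas phase (above the reactant as the data set optimised it on its own), came out 9.0 kcal/mol too large.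

Channel 2 has the lower barrier of the two channels told here: the barrier in electronic energy at B3LYP-D3/TZVP in the gas phase (above the reactant as the data set optimised it on its own) of channel 2 lies 11.0 kcal/mol below that of channel 1.

Now compare the two sides of each reaction. The reaction energy in electronic energy at B3LYP-D3/TZVP in the gas phase (between the molecules of the two sides, each as the data set optimised it on its own) on channel 1, 42.0 kcal/mol, is higher than that on channel 2, -2.1 kcal/mol.

To look inside the saddle points, we need a measure of how far each bond has changed. The charges are IAO charges and the bond orders are of Wiberg's kind, in the IAO basis, at B3LYP-D3(BJ)/def2-SVP on the data set's geometries. The transition state is central in both channels. Take channel 2 on its own: the two forming and breaking bonds have made 46% of their change in bond order on average at the transition state of channel 2. Channel 1 comes next: the two forming bonds have made 53% of their change in bond order on average at the transition state of channel 1.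

How evenly do the changing bonds share that change? The synchronicity at the transition state of channel 1, 0.42, is smaller than that at the transition state of channel 2, 0.82. Looking at the pair of new bonds in the four-atom ring, at the transition state of channel 1, C5-O8 is less advanced than C3-C1.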